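Look at what sits on the reacting atoms in the drawing: `CC[N+:3](=[CH2:6])[O-:1].CCC(=O)[C:2](C)=[CH2:8]>>CCC(=O)[C@@:2]1(C)[CH2:6][N:3](CC)[O:1][CH2:8]1`. Partner A is `[CH2:6]=[N+:3]([O-:1])CC`, which bears O1, N3 and C6, and partner B is `[CH2:8]=[C:2](C)C(=O)CC`, which bears C2 and C8. In partner A, N3 carries an ethyl group and a formal positive charge, O1 carries a formal negative charge, and C6 is a methylene end. In partner B, C8 is a methylene end too, while C2 bears a methyl group and a propanoyl group.

The step drawn here, read from left to right, is a 1,3-dipolar cycloaddition of a nitrone to an alkene.

What has to change? Two bonds form, C6-C2 and O1-C8, so a five-membered ring closes through O1, N3, C6, C2 and C8. C6-N3 drops to a single bond, and C2-C8 drops to a single bond. N3-O1 is drawn single on both sides. That leaves you with open questions. How far has each bond come at the transition state? Which partner gives up electrons? What does it cost to bend each partner into shape?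

Take the transition state, which is exo, with the propanoyl carbonyl group s-trans to the C2-C8 double bond and the reacting atoms in a ring of five. How long are the new bonds there? The optimised structure has 2.21 Å for C6-C2 and 1.98 Å for O1-C8 at the transition state. The product then has C6-C2 measuring 1.57 Å at the product end of the path and O1-C8 measuring 1.43 Å.

How far has each bond travelled? Here by bond order is meant the Wiberg bond order in the IAO basis, by charge the IAO charge, at B3LYP-D3(BJ)/def2-SVP. C6-C2 has covered 39% of the way to its product bond order at the transition state, and O1-C8 has covered 46% of the way to its product bond order. The bond order of O1-C8 at the transition state, 0.44, is larger than that of C6-C2, 0.37. For the pair of new bonds, the calculation has a synchronicity of 0.92 at the transition state. And the bonds that lose order? The saddle point carries a bond order of 1.38 for C6-N3 at the transition state, a bond order of 1.40 for C2-C8 and a bond order of 1.18 for N3-O1.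

Where does this point lie between the two ends? The saddle point is central, and the path has a single stage.

Which way does charge move? Partner A has given up 0.05 e of charge at the transition state, and partner B has taken up 0.05 e of charge at the transition state.

Now the energies. Unless something else is named, barriers are counted from the complex of the two partners and given in free energy (harmonic, 1 atm), in the gas phase, at ωB97M-V/def2-TZVP//B3LYP-D3(BJ)/def2-SVP. What about the cost of bending? The electronic distortion energy of partner B at B3LYP-D3(BJ)/def2-SVP in the gas phase, 10.8 kcal/mol, is smaller than that of partner A, 15.9 kcal/mol. The 15.9 kcal/mol of electronic energy to distort partner A, the 10.8 kcal/mol of electronic energy to distort partner B and the electronic interaction energy of -20.6 kcal/mol between them add up to the barrier of 6.1 kcal/mol in electronic energy above the separated molecules at B3LYP-D3(BJ)/def2-SVP in the gas phase.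

So how high is the barrier? The calculation gives a 21.5 kcal/mol barrier at ωB97M-V/def2-TZVP//B3LYP-D3(BJ)/def2-SVP in the gas phase, in free energy (harmonic, 1 atm), above the complex of the two partners. Where does the step end? The path closes with a -16.6 kcal/mol reaction energy at ωB97M-V/def2-TZVP//B3LYP-D3(BJ)/def2-SVP in the gas phase, in free energy (harmonic, 1 atm), between the minima at the two ends of the path.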